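`C[C:7]#[N+:9][CH2-:1].COC(OC)[C:5](C)=[CH2:4]>>COC(OC)[C@@:5]1(C)[CH2:1][N:9]=[C:7](C)[CH2:4]1`

`C[C:7]#[N+:9][CH2-:1].COC(=O)C[C:5](C)=[CH2:4]>>COC(=O)C[C@@:5]1(C)[CH2:1][N:9]=[C:7](C)[CH2:4]1`

The pair shown is made of two reactions of a single class: each time, from left to right as drawn, a 1,3-dipolar cycloaddition of a nitrile ylide to an alkene.

Both reactions start from the same nitrile ylide: C7 carries a methyl and is triple-bonded to N9, which bears the plus charge, and N9 is bonded to the methylene carbon C1, which bears the minus charge. The partner in both is an alkene whose end methylene C4 is double-bonded to C5, and C5 carries a methyl of its own. So each left-hand side is two separate molecules. Each right-hand side is one uncharged molecule with a five-membered ring holding one nitrogen. The ring runs C5, C1, N9, C7, C4 and back to C5. Two new bonds close it: C7-C4 forms and C1-C5 forms. C4-C5 drops to a single bond, and the carbon-nitrogen triple bond of the ylide appears as a carbon-nitrogen double bond. The one group changed stands on C5, an atom whose bonds change, on both sides of the arrow. In the dimethoxymethyl member it is a single carbon bearing two methoxy groups, bonded straight to C5. In the (methoxycarbonyl)methyl member it is a methylene carrying a methyl ester, with the ester carbon two bonds from C5. On the right-hand side, C5 is a ring carbon bonded to C1 and C4.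

The four reaction energies are computed at B3LYP-D3(BJ)/def2-SVP for the gas phase; two reaction energies within 1.0 kcal/mol of each other are too close to call; otherwise the more negative one is named as the lower; right-hand side less left-hand side, taken between the separate, relaxed molecules of the two sides: that is either member's reaction energy; structures are not part of the comparison: reactants and products are those of B3LYP-D3(BJ)/def2-SVP, and so are the harmonic frequencies; free energy is meant at 298.15 K, with each molecule as an ideal gas at 1 atm; both reactions join two molecules into one; the entropy lost with the free motion of two molecules enters only the free energy, with a plus sign. In electronic energy the reaction energy of the dimethoxymethyl member is -71.4 kcal/mol and that of the (methoxycarbonyl)methyl member -73.6 kcal/mol: the (methoxycarbonyl)methyl member is lower in reaction energy by 2.2 kcal/mol. The reaction energies in free energy are -51.0 kcal/mol (the dimethoxymethyl member) and -52.0 kcal/mol (the (methoxycarbonyl)methyl member); neither is named as the lower, since 1.0 kcal/mol is too close to call. The difference, the (methoxycarbonyl)methyl member's reaction energy less the dimethoxymethyl member's, is what a formal exchange would cost or give: the (methoxycarbonyl)methyl member's reaction forwards together with the dimethoxymethyl member's backwards. The dimethoxymethyl member's reaction energy shifts by +20.4 kcal/mol between electronic energy and free energy; the (methoxycarbonyl)methyl member's shifts by +21.6 kcal/mol; the difference between the two changes by 1.2 kcal/mol, from -2.2 kcal/mol to -1.0 kcal/mol. Within the class (328 counted pairs from 315 reactions), signs aside, the median is 19.5 kcal/mol for a reaction energy's shift and 0.5 kcal/mol for a difference's change, and 0.9 kcal/mol bounds the change in eight pairs out of ten; ranking is possible in electronic energy for 225 pairs: in free energy the ranking comes out the same in 198, opposite in none, too close to call in 27; this pair is one of the pairs counted for the class. For a pair of the class that was not counted, the difference in electronic energy is kept as the estimate in free energy, with 0.9 kcal/mol either way covering eight cases out of ten; the lower member stays the lower in 198 of 225 pairs that can be ranked; single reaction energies are shifted at least twice as much, 19.5 kcal/mol against 0.5 kcal/mol in the median; agreement between the two settings is counted; the accuracy of the harmonic treatment is a separate matter. Held against that rule, this pair's difference changes by 1.2 kcal/mol, outside the rule's 0.9 kcal/mol; the ranking that can be given in electronic energy, with the (methoxycarbonyl)methyl member lower, is too close to call in free energy.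

How often such an estimate holds was counted on some computed cases of the class; for further cases it may hold less often.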